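How high is the climb to one new ring from these two molecules? We write the reaction on the board: `N#CC[C:2]#[N+:6][S-:9].COC[C:8](c1ncco1)=[O:7]>>COC[C@:8]1(c2ncco2)[C:2](CC#N)=[N:6][S:9][O:7]1`. As drawn, from left to right, this step is a 1,3-dipolar cycloaddition of a nitrile sulfide to a carbonyl group. This way round is computed here as a rival to the other one; whether partners of these two kinds take it in an experiment is not said here. Partner A is `N#CC[C:2]#[N+:6][S-:9]`, which bears C2, N6 and S9, and partner B is `COC[C:8](=[O:7])c1ncco1`, which bears O7 and C8.

Let us read the drawing slowly. Two bonds form, C2-C8 and S9-O7. The product has C2-N6 drawn as a double bond and C8-O7 drawn as a single bond. C8 carries the methoxymethyl group and the oxazole ring, and C2 carries the cyanomethyl group. The product holds a new five-membered ring. We have several open questions. How long are the two new bonds at the saddle point? How far has each come? Which partner gives up electrons? What does it take to bend each partner into shape? And where does the step end?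

We begin with the path itself. The path runs in one stage, and the optimised saddle point has C2-C8 at 1.99 Å and S9-O7 at 2.41 Å at the transition state. Against these we set C2-C8 at 1.55 Å at the product end of the path and S9-O7 at 1.73 Å.

Now for the progress of each bond. By bond order is meant the Wiberg bond order in the IAO basis, by charge the IAO charge, at B3LYP-D3(BJ)/def2-SVP. The bond order of S9-O7 at the transition state, 0.29, is smaller than that of C2-C8, 0.42. Measured on the way to the product, C2-C8 has covered 46% of the way to its product bond order at the transition state, and S9-O7 has covered 35% of the way to its product bond order. The two bonds already present in the drawn partners carry a C2-N6 bond order of 2.04 and a C8-O7 bond order of 1.47. We assign the step a synchronicity of 0.87 at the transition state, and the saddle point is central.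

Which way do the electrons go? Partner A has given up 0.25 e of charge at the transition state, and partner B has taken up 0.25 e of charge at the transition state. On the sulfur atom we put two charges side by side: S9 with a charge of -0.12 e at the reactant end of the path and S9 with a charge of 0.28 e at the transition state.

We come back to the opening question, and we need a convention for energies. Unless something else is named, an energy here is an enthalpy at ωB97X-D/def2-TZVP on geometries from B3LYP-D3(BJ)/def2-SVP in the gas phase, and a barrier is counted from the complex of the two partners. The climb comes out as a barrier of 21.8 kcal/mol in enthalpy above the complex of the two partners at ωB97X-D/def2-TZVP//B3LYP-D3(BJ)/def2-SVP in the gas phase.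

What does the bending of each partner take? The electronic distortion energy of partner A at B3LYP-D3(BJ)/def2-SVP in the gas phase, 20.5 kcal/mol, is larger than that of partner B, 14.4 kcal/mol. The 20.5 kcal/mol of electronic energy to distort partner A, the 14.4 kcal/mol of electronic energy to distort partner B and the electronic interaction energy of -29.8 kcal/mol between them add up to the barrier of 5.1 kcal/mol in electronic energy above the separated molecules at B3LYP-D3(BJ)/def2-SVP in the gas phase.

That leaves the end of the step, where the calculation arrives at a reaction energy in enthalpy between the minima at the two ends of the path at ωB97X-D/def2-TZVP//B3LYP-D3(BJ)/def2-SVP in the gas phase that comes to -15.7 kcal/mol.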